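Note to self, so I can redo this one in my head later. The forecaster had the structures, the bonds that change, the level and the medium to look at, and nothing from the calculation: no energy, no length, no bond order. What it was asked for was a barrier, two lengths and the position of the transition state. So the forecast had to run from the drawing alone.

The step as drawn is `CC[CH:7]=[N+:1]=[N-:6].CCC[C:2]#[C:4]C>>CCC[C:2]1=[C:4](C)[C@@H:7](CC)[N:1]=[N:6]1`. The step drawn here, read from left to right, is a 1,3-dipolar cycloaddition of a diazo compound to an alkyne. Partner A is `CC[CH:7]=[N+:1]=[N-:6]`, which bears N1, N6 and C7, and partner B is `C[C:4]#[C:2]CCC`, which bears C2 and C4. C7 carries an ethyl group and one hydrogen and is bonded to N1, and N1 is bonded to the terminal nitrogen N6. C2 carries a propyl group and C4 a methyl group, and the two are joined by a triple bond. Two bonds form, C7-C4 and N6-C2. The drawn product is a five-membered ring, with a double bond between C2 and C4 and another between N1 and N6.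

The forecaster reasoned that partner A was a nucleophilic dipole with its frontier orbital amplitude mainly on carbon. It reasoned that this drive at carbon would give C7-C4 the shorter distance at the transition state and leave N6-C2 the longer one. Partner B bears only alkyl groups. The forecaster judged that these groups would do nothing to lower its acceptor orbital. It concluded that the barrier should lie above those of activated dipolarophiles and still be accessible. The forecaster expected two sigma bonds to form at the expense of one pi bond of the alkyne and one of the diazo unit. It inferred that the step should be exothermic and that the transition state should sit before the midpoint. The distortion of the linear diazo fragment and of the alkyne should keep it from being very early. The forecaster concluded that the transition state would be early.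

Now the calculation. Along the path the bonds change in one stage. The forming bonds are the obvious place to begin. The optimised saddle point has a C7-C4 distance of 2.28 Å at the transition state. The forecast of 2.20 Å for C7-C4 is 0.08 Å shorter than the calculated value and counts as a hit. On the nitrogen side, the structure has an N6-C2 distance of 2.33 Å. The forecast of 2.45 Å for N6-C2 is 0.12 Å longer than the calculated value and counts as a hit. The finished ring has a C7-C4 distance of 1.50 Å at the product end of the path and an N6-C2 distance of 1.44 Å.

How far have the bonds come at the saddle point? The bond orders are of Wiberg's kind, in the IAO basis and the charges are IAO charges, at B3LYP-D3(BJ)/def2-SVP. The structure there carries C7-C4 with a bond order of 0.29 at the transition state and N6-C2 with a bond order of 0.24. Inside the partners it carries C7-N1 with a bond order of 1.30, C4-C2 with a bond order of 2.50 and N1-N6 with a bond order of 2.28. C7-C4 has made 29% of its change in bond order, and N6-C2 has made 23% of its change in bond order. The two forming bonds have made 26% of their change in bond order on average, with a synchronicity of 0.88 at the transition state. The blind forecast that the transition state would be early holds: this is an early transition state.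

On the charge side, partner A has given up 0.08 e of charge at the transition state, and partner B has taken up 0.08 e of charge at the transition state. For the frontier orbitals, the gap from the HOMO of partner B to the LUMO of partner A at B3LYP-D3(BJ)/def2-SVP, 5.5 eV, is smaller than the gap from the HOMO of partner A to the LUMO of partner B at B3LYP-D3(BJ)/def2-SVP, 7.0 eV.

Now the energies. Unless something else is named, an energy here is an electronic energy at ωB97M-V/def2-TZVP on geometries from B3LYP-D3(BJ)/def2-SVP in the gas phase and a barrier is counted from the separated molecules. Over the whole step the calculation has a -58.8 kcal/mol reaction energy at ωB97M-V/def2-TZVP//B3LYP-D3(BJ)/def2-SVP in the gas phase, in electronic energy, between the separate, relaxed molecules of the two sides. The cost of reaching the saddle point splits into distortion and interaction: the 16.4 kcal/mol of electronic energy to distort partner A, the 11.2 kcal/mol of electronic energy to distort partner B and the electronic interaction energy of -13.3 kcal/mol between them add up to the barrier of 14.3 kcal/mol in electronic energy above the separated molecules at B3LYP-D3(BJ)/def2-SVP in the gas phase. Next comes the barrier itself: the barrier in electronic energy above the separated molecules in the gas phase, always with the saddle point and the minima on both sides as optimised at B3LYP-D3(BJ)/def2-SVP, comes to 14.3 kcal/mol at B3LYP-D3(BJ)/def2-SVP, 17.4 kcal/mol at M06-2X/6-311+G(d,p), 13.9 kcal/mol at PBE0-D3(BJ)/def2-SVP, 19.6 kcal/mol at ωB97X-D/def2-TZVP and 17.4 kcal/mol at ωB97M-V/def2-TZVP. The blind forecast of 18.0 kcal/mol for the barrier in electronic energy above the separated molecules at ωB97M-V/def2-TZVP//B3LYP-D3(BJ)/def2-SVP in the gas phase lies 0.6 kcal/mol over the calculated value and counts as a hit.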